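`CC[C@:3]1(c2ccccc2F)[CH2:7][C:9](=O)[O:5]1`

Put the drawing in front of you and go round the four-membered ring. C3 is a quaternary carbon: it carries an ethyl group and an ortho-fluorophenyl group, and it is bound to the ring oxygen O5 and to the ring methylene carbon C7. C7 is bonded to C9. C9 is the carbonyl carbon of the lactone, with its own oxygen outside the ring, and its bond to O5 closes the ring. So the ring holds three carbons and one oxygen. Here is the step with those labels: `CC[C@:3]1(c2ccccc2F)[CH2:7][C:9](=O)[O:5]1>>CC[C:3](c1ccccc1F)=[O:5].O=[C:9]=[CH2:7]`.

What has to change? You can read that off the two sides. C7-C3 breaks. O5-C9 breaks. C7-C9 rises to a double bond in the ketene, and C3-O5 rises to a double bond in the other fragment. The ethyl group and the aryl ring stay on C3 on both sides of the arrow.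

The step drawn here, read from left to right, is a [2+2] cycloreversion of a beta-lactone to a ketene and a carbonyl compound.

What would you have guessed from these structures alone? Here is how a forecaster went about it, with no number in hand. The forecaster reasoned that C7-C3 would lengthen first. The forecaster pictured partly cationic character on C3 stabilised by the lone pairs of O5 and by the aryl ring. C7 should take on carbanionic character spread onto the C9 carbonyl as an enolate-like fragment. The other order was expected to be far less favourable because it would put negative charge on an oxygen and leave C9 acylium-like. The forecaster concluded that the path would run in two stages, with the carbon-carbon cleavage first and the carbon-oxygen rupture second. The forecaster judged that the transition state should be late because it expected the ketene to lie high in energy above the lactone. The forecaster reasoned that two strong sigma bonds would have to break with only partial compensation, and it judged the barrier from that.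

Now walk along the path with the calculation in hand. Energies are given in electronic energy at B3LYP-D3(BJ)/def2-SVP in the gas phase, unless something else is named, and a barrier is counted from the minimum at the reactant end of the path. By bond order is meant the Wiberg bond order in the IAO basis. Which atoms do you watch? Watch the two ring bonds that break, C7-C3 and O5-C9, and read their lengths and bond orders at each stop.

What do those two bonds look like near the start of the stretch? At 1% of the stretch of the path in which the bonds change the electronic energy at B3LYP-D3(BJ)/def2-SVP in the gas phase is 16.8 kcal/mol above the minimum at the reactant end of the path, with C7-C3 at 1.65 Å (bond order 0.92), O5-C9 at 1.39 Å (0.98).

Where do you go from there? Go straight to the summit, and ask where it lies. The transition state lies at 56% of the stretch of the path in which the bonds change. The blind forecast that the transition state would be late does not hold: judged by how far the bond changes have come, the transition state is central. And how do the atoms stand at that point? At 56% of the stretch of the path in which the bonds change the electronic energy at B3LYP-D3(BJ)/def2-SVP in the gas phase is 48.5 kcal/mol above the minimum at the reactant end of the path, with C7-C3 at 2.40 Å (bond order 0.30), O5-C9 at 1.60 Å (0.62).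

How high is the summit? For the whole climb you get a barrier in electronic energy above the minimum at the reactant end of the path at B3LYP-D3(BJ)/def2-SVP in the gas phase that comes to 48.5 kcal/mol. Right beside it stands a barrier in electronic energy above the minimum at the reactant end of the path at ωB97M-V/def2-TZVP//B3LYP-D3(BJ)/def2-SVP in the gas phase that comes to 55.2 kcal/mol. On the height of the climb, the blind forecast of 52.0 kcal/mol for the barrier in electronic energy above the minimum at the reactant end of the path at B3LYP-D3(BJ)/def2-SVP in the gas phase came out 3.5 kcal/mol too high.

Do the two ring bonds move as one event or as two? Look at where each of them stands along the stretch. C7-C3 reaches half of its change at 44% of the stretch of the path in which the bonds change, and O5-C9 reaches half of its change at 62% of that stretch. At the saddle point, C7-C3 is further along than O5-C9 at the transition state. Turning to the sequence of the two, the blind forecast that C7-C3 would change before O5-C9 along the path has the numbers leaning in its favour: they put C7-C3 ahead, though not by enough on every measure for a firm call. As for the shape of the path, the forecast that the path would run in two stages does not hold: the path runs in one stage.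

What is left of the two ring bonds towards the close of the stretch? At 98% of the stretch of the path in which the bonds change the electronic energy at B3LYP-D3(BJ)/def2-SVP in the gas phase is 33.3 kcal/mol above the minimum at the reactant end of the path, with C7-C3 at 2.75 Å (bond order 0.02), O5-C9 at 2.16 Å (0.10).

Note that the point at 98% of that stretch is not the path's end: its energy stands 11.9 kcal/mol above the minimum at the product end of the path. The step as a whole carries a reaction energy in electronic energy between the minima at the two ends of the path at B3LYP-D3(BJ)/def2-SVP in the gas phase that comes to 21.4 kcal/mol.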